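`N[c:7]1[cH:9]o[cH:1][cH:4]1`

One bond has to be made in this step: C9-C1 forms, joining the two carbon atoms that flank the ring oxygen of `N[c:7]1[cH:9]o[cH:1][cH:4]1`. No bond of the drawn structure is broken outright. The carbon frame redistributes its double bonds instead: C7-C9 drops to a single bond, C1-C4 drops to a single bond, and C7-C4 rises to a double bond. The five-membered ring of the starting compound thereby becomes the bicyclic `N[C:7]1=[CH:4][C@@H:1]2O[C@@H:9]21`, in which a three-membered ring of C1, C9 and the oxygen atom shares the C9-C1 edge with a four-membered carbon ring that carries the amino group on C7.

The saddle point of this ring contraction and the minima on both sides of it were optimised at B3LYP-D3(BJ)/def2-SVP; each of the other levels discussed below enters as a single point on those structures. Two questions are then open for this case. How high is the barrier? And how does the number differ when it is taken at another level?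

As to convention, energies are given in electronic energy at B3LYP-D3(BJ)/def2-SVP in the gas phase, unless something else is named, and a barrier is counted from the minimum at the reactant end of the path.

The shifts come before the absolute values. The contribution of the dispersion correction can be isolated: at B3LYP-D3(BJ)/def2-SVP, in electronic energy, the D3(BJ) dispersion term moves the barrier, counted from the minimum at the reactant end of the path, by 0.3 kcal/mol, which counts as about the same. For the next level in the series, set against B3LYP-D3(BJ)/def2-SVP, M06-2X/def2-TZVP//B3LYP-D3(BJ)/def2-SVP moves the barrier, counted from the minimum at the reactant end of the path, by 0.6 kcal/mol, which counts as about the same, both in electronic energy in the gas phase. For the remaining one, set against B3LYP-D3(BJ)/def2-SVP, ωB97M-V/def2-TZVP//B3LYP-D3(BJ)/def2-SVP lowers the barrier, counted from the minimum at the reactant end of the path, by 1.8 kcal/mol, both in electronic energy in the gas phase.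

What is shown by these entries concerns these levels and this one saddle point; nothing is implied about which value is to be trusted. In absolute terms, with the saddle point and the minima on both sides kept as optimised at B3LYP-D3(BJ)/def2-SVP, the barrier in electronic energy above the minimum at the reactant end of the path in the gas phase comes to 95.7 kcal/mol at B3LYP-D3(BJ)/def2-SVP, 95.4 kcal/mol at B3LYP/def2-SVP, 95.1 kcal/mol at M06-2X/def2-TZVP and 93.8 kcal/mol at ωB97M-V/def2-TZVP.

The energy of the bicyclic product relative to the starting ring is a separate matter. The geometry's own level yields a reaction energy of 62.3 kcal/mol in electronic energy between the minima at the two ends of the path at B3LYP-D3(BJ)/def2-SVP in the gas phase. Removing the dispersion term leaves a reaction energy of 61.7 kcal/mol in electronic energy between the minima at the two ends of the path at B3LYP/def2-SVP//B3LYP-D3(BJ)/def2-SVP in the gas phase. The third level in the series affords a reaction energy of 57.6 kcal/mol in electronic energy between the minima at the two ends of the path at M06-2X/def2-TZVP//B3LYP-D3(BJ)/def2-SVP in the gas phase. For the fourth, the single points return a reaction energy of 57.3 kcal/mol in electronic energy between the minima at the two ends of the path at ωB97M-V/def2-TZVP//B3LYP-D3(BJ)/def2-SVP in the gas phase.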